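`CC(C)c1cccc(-[n:2]2[n:1][n:6][c:3](C)[n:7]2)c1`

Two groups sit on the ring of this tetrazole, and each stands on an atom that reacts: a methyl group on C3 and an aryl group on N2, its phenyl ring bearing an isopropyl group meta to N2. The reaction as drawn is `CC(C)c1cccc(-[n:2]2[n:1][n:6][c:3](C)[n:7]2)c1>>CC(C)c1cccc([N-:2][N+:7]#[C:3]C)c1.[N:6]#[N:1]`. As drawn, from left to right, this step is a loss of dinitrogen from a 2,5-disubstituted tetrazole to a nitrile imine.

The tetrazole ring has five members, four nitrogens and one carbon, in the sequence N2, N1, N6, C3, N7 and back to N2. N2 stands between N1 and N7, and C3 stands between N6 and N7. N1, N6 and N7 carry no substituent, and the tetrazole is drawn with no formal charge on any atom. N1 and N6 are neighbours, and each has one further ring bond that ties it to a substituted atom: N1 to N2, N6 to C3. Those are the two bonds that break, N2-N1 and C3-N6. The drawing states which bonds differ between its two sides; it is silent on the sequence of those changes. N7 keeps its bonds to both N2 and C3, and that atom is the link between the aryl end and the methyl end of the product. The bond from N2 to the phenyl ring, the bond from C3 to the methyl group and the whole isopropylphenyl unit appear unchanged on both sides.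

One molecule stands on the left and two on the right. The ring is gone on the right: N1 and N6 form dinitrogen, `[N:6]#[N:1]`, joined by the triple bond drawn for N1-N6, and the open chain `C[C:3]#[N+:7][N-:2]c1cccc(C(C)C)c1` holds a triple bond for C3-N7, a formal positive charge on N7 and a formal negative charge on N2.

B3LYP-D3(BJ)/def2-SVP for energies, geometries and harmonic frequencies alike, an ideal gas at 298.15 K and 1 atm; in this class one molecule passes through the saddle point, and barriers count from the minimum at the reactant end of the path. The Gibbs free energy of activation is the electronic barrier plus the changes in zero-point energy and thermal enthalpy, plus the entropy term, which is minus the temperature times the change in entropy. 39.6 kcal/mol in electronic energy, 35.0 kcal/mol in free energy: a correction of -4.6 kcal/mol. By itself the entropy term is -1.6 kcal/mol: on one molecule's way to the saddle point, translation and nearly all rotation stay as they were. In the 56 reactions counted for this class the median correction is -4.3 kcal/mol, four in five from -4.9 kcal/mol to -3.9 kcal/mol; here it lies inside that range. Taking 4.3 kcal/mol off the electronic barrier of each of these reactions gave the one in free energy to within 0.6 kcal/mol in at least four cases in five: the margin to keep. What the median correction gives here, 35.3 kcal/mol, misses the computed 35.0 kcal/mol by 0.3 kcal/mol: inside the margin.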